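`CO[C@H:3]([CH:4]=[CH2:6])[CH2:8][C:9](c1ccccc1)=[CH2:2]`

The bond to be made is C6-C2. The bond to be broken is C3-C8. Both stand in this reaction: `CO[C@H:3]([CH:4]=[CH2:6])[CH2:8][C:9](c1ccccc1)=[CH2:2]>>CO/[CH:3]=[CH:4]/[CH2:6][CH2:2][C:9](c1ccccc1)=[CH2:8]`. As drawn, from left to right, this step is a Cope rearrangement.

What is the reactant? It is an open chain of six carbons, running C6, C4, C3, C8, C9, C2, with a double bond at each end of that run: C6-C4 is one and C9-C2 the other. Between these two double bonds lie C3 and C8, two saturated carbons joined by a single bond.

What sits at the reacting atoms? C3 bears the methoxy group and one hydrogen, and it is a stereocentre. C4 bears one hydrogen. C8 is a methylene group. C9 bears the phenyl group and no hydrogen. C6 and C2 are methylene ends, and nothing else is attached to them.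

Which bonds change? C6-C2 forms, and it joins the two methylene ends. C3-C8 breaks, and it parts the two saturated carbons. C4-C3 rises to a double bond, and so does C8-C9. C6-C4 drops to a single bond, and so does C9-C2. No bond of the phenyl group or of the methoxy group changes.

What do the reacting atoms form at the saddle point? They form a ring of six atoms, in the shape of a chair.

What is new in the product, `[CH2:8]=[C:9]([CH2:2][CH2:6]/[CH:4]=[CH:3]/OC)c1ccccc1`? C3 is now an alkene carbon bearing the methoxy group, and it is no longer a stereocentre. The new double bond to C4 has the methoxy group and C6 trans across it. C8 is now a methylene end, doubly bonded to C9, and C6 and C2 are now neighbouring methylene groups in the chain.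

On geometries from B3LYP-D3(BJ)/def2-SVP throughout: electronic energies in the gas phase, with barriers from the reactant at its lowest located minimum. +0.9 kcal/mol: by so much this step's barrier moves from B3LYP-D3(BJ)/def2-SVP, 30.7 kcal/mol, to B3LYP-D3(BJ)/def2-TZVP, 31.6 kcal/mol. Over 506 steps of the class, computed alike, that change has a median of -0.3 kcal/mol; its middle eight tenths run from -1.0 kcal/mol to +0.7 kcal/mol: this step lies over the upper end of that span. Between B3LYP-D3(BJ)/def2-SVP and B3LYP-D3(BJ)/def2-TZVP the class's median move is small, -0.3 kcal/mol: on a next step of this class computed alike it is the allowance that counts: 1.0 kcal/mol around the barrier at B3LYP-D3(BJ)/def2-SVP with the median added, as in eight of ten or more of these steps. On this step itself 30.7 kcal/mol with the median added gives 30.4 kcal/mol, 1.2 kcal/mol from the 31.6 kcal/mol at B3LYP-D3(BJ)/def2-TZVP: outside that allowance.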